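We begin with the ring of six reacting atoms, and we write it out from `C1[CH:7]=[CH:9][CH:1]=[CH:3]1.COC(=O)[C:2](OC(C)=O)=[CH2:5]>>COC(=O)[C@@:2]1(OC(C)=O)[C@@H:3]2C[C@@H:7]([CH:9]=[CH:1]2)[CH2:5]1`. Going round the board we have C7, C9, C1, C3, C2 and C5. The diene is `C1[CH:7]=[CH:9][CH:1]=[CH:3]1` and the dienophile is `COC(=O)[C:2](OC(C)=O)=[CH2:5]`. C7 and C3 are the two ends of the diene, and C5 and C2 are the two ends of the dienophile's double bond. C2 carries the methoxycarbonyl group and the acetoxy group, while C5 is a methylene end. The unlabelled methylene carbon of the diene stays outside the six and ends up bridging C3 and C7.

Two bonds form: C7-C5 and C3-C2. C5-C2, C7-C9 and C1-C3 each drop to a single bond, and C9-C1 rises to a double bond. Both paths make these same bonds, so what separates them is a name. On the endo path, which leads to `COC(=O)[C@:2]1(OC(C)=O)[CH2:5][C@@H:7]2[CH:9]=[CH:1][C@H:3]1C2`, the methoxycarbonyl group points towards the diene's two inner carbons. On the exo path, which leads to `COC(=O)[C@@:2]1(OC(C)=O)[CH2:5][C@@H:7]2[CH:9]=[CH:1][C@H:3]1C2`, it points away from them. The two product drawings differ at C2.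

One convention goes on the board: the bond orders are of Wiberg's kind, in the IAO basis, at B3LYP-D3(BJ)/def2-SVP. Now we have our questions. How far has each new bond come at each transition state? How high is each barrier? What separates the two transition states? Let us keep these open and walk along each path in turn.

Take the endo transition state. Here C7-C5 has covered 46% of the way to its product bond order at the endo transition state, and C3-C2 has covered 28% of the way to its product bond order. For the pair of them, the two forming bonds have made 37% of their change in bond order on average.

Now we turn to the exo transition state, with the same two bonds. There C7-C5 has covered 52% of the way to its product bond order at the exo transition state, and C3-C2 has covered 23% of the way to its product bond order. For this pair, the two forming bonds have made 37% of their change in bond order on average.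

How high does each path go? We need energies now. The setting, unless another is named: electronic energy, ωB97M-V/def2-TZVP//B3LYP-D3(BJ)/def2-SVP, the gas phase, with a barrier measured from the separated molecules. With both paths on the board, going from the endo path to the exo path raises the barrier in electronic energy above the separated molecules at ωB97M-V/def2-TZVP//B3LYP-D3(BJ)/def2-SVP in the gas phase by 3.3 kcal/mol, from 13.8 kcal/mol to 17.1 kcal/mol. For the verdict, the endo path is favoured over the exo path, of the paths computed.

What separates the two transition states? We take it one question at a time. How evenly do the two new bonds share the work? The synchronicity at the endo transition state, 0.76, is larger than that at the exo transition state, 0.62. Where does C7-C5 stand on each path? The share of its change in bond order that C7-C5 has made at the endo transition state, 46%, is smaller than that at the exo transition state, 52%. And inside the exo transition state, how do the two new bonds stand to one another? At the exo transition state, C3-C2 is less advanced than C7-C5. What about the overall progress of bond making? The mean share of their change in bond order that the two forming bonds have made at the endo transition state, 37%, and that at the exo transition state, 37%, are about the same. Where on the path do the saddle points lie? The transition state is early in both paths.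

Now we look at the products at the end of each path. The reaction energy in electronic energy between the separate, relaxed molecules of the two sides at ωB97M-V/def2-TZVP//B3LYP-D3(BJ)/def2-SVP in the gas phase on the endo path, -32.7 kcal/mol, and that on the exo path, -33.3 kcal/mol, are about the same. One more pair of barriers goes on the board. The barrier in electronic energy above the separated molecules at B3LYP-D3(BJ)/def2-SVP in the gas phase on the endo path, 7.9 kcal/mol, is lower than that on the exo path, 9.0 kcal/mol.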